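Notes on this step. The forecaster could see the two structures, the bonds that change, the level and the medium. Every number of the calculation was hidden from it.

The reaction as drawn: `c1ccc(C[NH2+:5][BH3-:9])cc1.C[N:4]=[CH2:2]>>c1ccc(C[NH:5][BH2:9])cc1.C[NH:4][CH3:2]`. The step drawn here, read from left to right, is a transfer of two hydrogens from an amine borane to an imine. Partner A is `[BH3-:9][NH2+:5]Cc1ccccc1`, which bears H9, N5, H5 and B9, and partner B is `[CH2:2]=[N:4]C`, which bears C2 and N4.

Reading the labels: in partner A, B9 carries H9 and is joined to N5, which carries H5 and the benzyl group. N5 is drawn with a positive formal charge and B9 with a negative one. Partner B has a double bond between C2 and N4, with a methyl group on N4 and C2 as a methylene end. On the product side the former H9 sits on C2, the former H5 sits on N4, and the benzyl group stays on N5. So H5-N5 and B9-H9 break, while H5-N4 and H9-C2 form.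

The forecaster pictured one cyclic transition state through B9, H9, C2, N4, H5 and N5. The forecaster reasoned that the hydrogen on boron would be the looser and more polarizable one. It reasoned that C2 would be the electrophilic end of the imine. The forecaster thought the methyl group on N4 would make N4 a better proton acceptor. The hydride motion should lead, and the proton should trail it. The forecaster expected H5-N5 to be stretched only modestly at the transition state, and it expected H5-N4 to be still long. The forecaster thought that the hydride transfer would be somewhat advanced and the proton transfer early. The forecaster concluded that the structure would sit on neither side, and it judged the transition state central. The forecaster assumed a fairly compact ring and inferred from it a barrier height above the complex of the two partners.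

Now the calculation. The saddle point has a single imaginary frequency of 1284i cm-1, and the path runs in one stage. Which atoms carry that mode? H5-N4 makes up 42% of the stretching of the four forming and breaking bonds in the imaginary mode, and H5-N5 makes up 40% of the stretching of the four forming and breaking bonds in the imaginary mode. The remaining two bonds share what is left: H9-C2 makes up 11% of the stretching of the four forming and breaking bonds in the imaginary mode, and B9-H9 makes up 7% of the stretching of the four forming and breaking bonds in the imaginary mode.

Geometry next, beginning on the N4 side of H5. There the optimised structure has H5-N4 measuring 1.35 Å at the transition state. The forecast of 1.45 Å for H5-N4 was 0.10 Å too long, which counts as a hit. On the N5 side, the same hydrogen starts from H5-N5 measuring 1.04 Å at the reactant end of the path and stands at H5-N5 measuring 1.24 Å at the transition state in the saddle point. The forecast of 1.15 Å for H5-N5 was 0.09 Å too short, which counts as a hit. The other hydrogen, H9, starts from B9-H9 measuring 1.23 Å at the reactant end of the path. In the saddle point it sits between B9-H9 measuring 1.36 Å at the transition state and H9-C2 measuring 1.50 Å. The new bonds settle at H5-N4 measuring 1.02 Å at the product end of the path and H9-C2 measuring 1.11 Å.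

Now the electrons. The charges are IAO charges and the bond orders are of Wiberg's kind, in the IAO basis, at B3LYP-D3(BJ)/def2-SVP. The bond order of H5-N4 at the transition state, 0.40, and that of H9-C2, 0.36, are about the same. The bond order of B9-H9 at the transition state, 0.58, is larger than that of H5-N5, 0.50. Beside these four stand C2-N4 with a bond order of 1.47 at the transition state and B9-N5 with a bond order of 0.92. Charge moves between the partners as well: partner A has given up 0.09 e of charge at the transition state, and partner B has taken up 0.09 e of charge at the transition state. Atom by atom, H9 goes from a charge of -0.06 e on H9 at the reactant end of the path to a charge of 0.03 e on H9 at the transition state. B9 goes from a charge of -0.36 e on B9 at the reactant end of the path to a charge of -0.23 e on B9 at the transition state.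

How far have the bonds come at the saddle point? Along the path H5-N4 and H9-C2 change together. The forecast that the hydride would lead and the proton trail does not hold. On average the four forming and breaking bonds stand at 38% of their change in bond order at the transition state. The blind forecast that the transition state would be central does not hold: this is an early transition state.

Energies come in only now. Unless something else is named, an energy here is an electronic energy at ωB97M-V/def2-TZVP on geometries from B3LYP-D3(BJ)/def2-SVP in the gas phase and a barrier is counted from the complex of the two partners. Overall the step comes with a reaction energy of -23.2 kcal/mol at ωB97M-V/def2-TZVP//B3LYP-D3(BJ)/def2-SVP in the gas phase, in electronic energy, between the minima at the two ends of the path. The frontier orbitals of the two partners are next. The gap from the HOMO of partner A to the LUMO of partner B at B3LYP-D3(BJ)/def2-SVP, 7.0 eV, is larger than the gap from the HOMO of partner B to the LUMO of partner A at B3LYP-D3(BJ)/def2-SVP, 5.8 eV.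

Then the cost of reaching the saddle-point geometry. The electronic distortion energy of partner A at B3LYP-D3(BJ)/def2-SVP in the gas phase, 28.8 kcal/mol, is larger than that of partner B, 10.0 kcal/mol. Against that stands an electronic interaction energy of -33.5 kcal/mol between the two distorted partners at the transition state at B3LYP-D3(BJ)/def2-SVP in the gas phase. The 28.8 kcal/mol of electronic energy to distort partner A, the 10.0 kcal/mol of electronic energy to distort partner B and the electronic interaction energy of -33.5 kcal/mol between them add up to the barrier of 5.3 kcal/mol in electronic energy above the separated molecules at B3LYP-D3(BJ)/def2-SVP in the gas phase.

For the step itself the calculation gives a barrier of 24.5 kcal/mol at ωB97M-V/def2-TZVP//B3LYP-D3(BJ)/def2-SVP in the gas phase, in electronic energy, above the complex of the two partners. The blind forecast of 20.0 kcal/mol for the barrier in electronic energy above the complex of the two partners at ωB97M-V/def2-TZVP//B3LYP-D3(BJ)/def2-SVP in the gas phase was 4.5 kcal/mol too low.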